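`C=C[C:3]#[N+:1][O-:9].CC(C)(C)[C:5]#[CH:7]>>C=C[c:3]1[n:1][o:9][cH:7][c:5]1C(C)(C)C` is the tert-butyl member, `C=C[C:3]#[N+:1][O-:9].COC[C:5]#[CH:7]>>C=C[c:3]1[n:1][o:9][cH:7][c:5]1COC` the methoxymethyl member. The pair shown is made of two reactions of a single class: each time, from left to right as drawn, a 1,3-dipolar cycloaddition of a nitrile oxide to an alkyne.

Same in both: the nitrile oxide on the left-hand side, with a vinyl group on C3, a triple bond C3-N1, and N1 bonded to O9, formal plus on N1, formal minus on O9. Its partner on the left is a terminal alkyne: triple bond C5-C7, hydrogen on C7, a substituent on C5. The right-hand side of each is one uncharged molecule, a five-membered ring of C3, N1, O9, C7 and C5.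

Two bonds are new on the right: C3-C5 forms and O9-C7 forms, and these close the ring. Nothing is severed outright. C3 and N1 remain bonded, as do C5 and C7, but the two triple bonds are gone, and each pair is now joined by a ring bond. The formal charges on N1 and O9 are gone as well.

The one change between members is the group on C5. In the tert-butyl member it is a carbon carrying three methyl groups; in the methoxymethyl member, a methylene on C5, then an oxygen, then a methyl. On the left-hand side the group sits directly on C5, an atom whose bonds change, with C7 next to it. On the right-hand side it again sits on C5, now a ring atom between C3 and C7.

The reaction energies compared are electronic ones, for the gas phase; lower means further towards the negative; at 1.0 kcal/mol or less apart, two reaction energies are too close to call; for both members the reaction energy is taken between the separate, relaxed molecules of the two sides, right-hand side less left-hand side; the structures of reactants and products were optimised once, at B3LYP-D3(BJ)/def2-SVP, and both levels use them.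

The reaction energies at B3LYP-D3(BJ)/def2-SVP are -77.1 kcal/mol (the tert-butyl member) and -82.5 kcal/mol (the methoxymethyl member); the difference comes to 5.4 kcal/mol, and the lower value belongs to the methoxymethyl member.

The tert-butyl member has a reaction energy of -70.5 kcal/mol at B3LYP-D3(BJ)/def2-TZVP, the methoxymethyl member one of -75.7 kcal/mol; the methoxymethyl member's reaction energy is the lower of the two, by 5.2 kcal/mol.

On paper, the methoxymethyl member's reaction forwards and the tert-butyl member's backwards add up to an exchange, whose energy is the methoxymethyl member's reaction energy less the tert-butyl member's.

The tert-butyl member's reaction energy shifts by +6.6 kcal/mol between B3LYP-D3(BJ)/def2-SVP and B3LYP-D3(BJ)/def2-TZVP; the methoxymethyl member's shifts by +6.8 kcal/mol; the difference reads -5.4 kcal/mol at B3LYP-D3(BJ)/def2-SVP and -5.2 kcal/mol at B3LYP-D3(BJ)/def2-TZVP and so changes by 0.2 kcal/mol.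

From 172 reactions of this class 245 pairs were formed and counted: 0.4 kcal/mol is the median size of a difference's change, 6.1 kcal/mol that of a reaction energy's shift; in eight pairs out of ten the change is 0.9 kcal/mol or less; 156 pairs can be ranked at B3LYP-D3(BJ)/def2-SVP, and at B3LYP-D3(BJ)/def2-TZVP the ranking is unchanged in 144, reversed in none and lost, as too close, in 12; the pairs counted for the class include this pair.

Looking ahead to the next pair of this class, the difference at B3LYP-D3(BJ)/def2-SVP serves as the estimate at B3LYP-D3(BJ)/def2-TZVP, to within 0.9 kcal/mol eight times out of ten; the lower member stays the lower in 144 of 156 pairs that can be ranked; one reaction energy alone shifts by 6.1 kcal/mol in the median, at least double the 0.4 kcal/mol of a difference; the accuracy of either level is not what these counts test.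

The rule, applied to this pair, misses by 0.2 kcal/mol, within the 0.9 kcal/mol allowed; the ranking is the same both times: the methoxymethyl member lies lower at B3LYP-D3(BJ)/def2-SVP and at B3LYP-D3(BJ)/def2-TZVP.

How often such an estimate holds was counted on some computed cases of the class; for further cases it may hold less often.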